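The reactant side holds two separate molecules, drawn with labels in `C[C:5]#[CH:8].N[CH:3]=[O:4]>>C[C:5]1=[CH:8][C@@H:3](N)[O:4]1`. One is a primary amide of formic acid, an amino group on a carbonyl carbon that also carries a hydrogen; the other is a terminal alkyne with a methyl group. The product is a four-membered ring of three carbons and one oxygen. Two bonds form, C8-C3 and C5-O4. For the names used below, partner A is `N[CH:3]=[O:4]`, which bears C3 and O4, and partner B is `[CH:8]#[C:5]C`, which bears C5 and C8. In the calculation the reactant end of the path is one complex in which the two partners lie side by side.

In the order reactant end of the path, transition state, product end, the bonds that change have these Wiberg orders (IAO basis, at B3LYP-D3(BJ)/def2-SVP): C8-C3 0.00, 0.21, 0.99; C5-O4 0.00, 0.74, 1.06; C3-O4 1.73, 1.30, 0.79; C5-C8 2.87, 2.00, 1.74. C5 is the inner alkyne carbon, the one that carries the methyl group, and O4 is the carbonyl oxygen; C8 is the terminal alkyne carbon with its hydrogen, and C3 is the carbonyl carbon next to the amino group. Of the two new ring bonds, at the transition state C5-O4, which forms, has gone through 70% of its change in bond order, the most among the bonds that form or break, and C8-C3, which forms, through 21%, the least. A synchronicity of 1 would mean that the bonds that form or break (C8-C3 and C5-O4) have all gone through the same share of their change in bond order at the transition state; it is 0.47, and the bonds that only change their order are not counted in it.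

Again reactant end, transition state, product end of the path: the labelled atoms' IAO charges, at B3LYP-D3(BJ)/def2-SVP, in e: C3 0.32, 0.30, 0.20; O4 -0.47, -0.30, -0.43; C5 -0.01, 0.09, 0.24; C8 -0.27, -0.56, -0.31. C8 stands between C5 and C3 in the ring of four reacting atoms, and O4 stands opposite it, between C3 and C5; at the transition state C8 is more negative than at the reactant end of the path, by 0.29 e, and than at the product end, by 0.25 e; at the transition state O4 is more positive than at the reactant end of the path, by 0.17 e, and than at the product end, by 0.13 e. For the amide taken as one molecule, amino group included, partner A as a whole bears a net charge of +0.36 e at the transition state: it has given up that much negative charge to the other partner. The Wiberg orders of an atom's own changing bonds, summed at the reactant end of the path, then at the transition state, then at the product end: C8 (C8-C3 and C5-C8): 2.87, 2.21, 2.73, with its lowest value at the transition state; O4 (C5-O4 and C3-O4): 1.73, 2.04, 1.85, with its highest value at the transition state. Lowest at the transition state, by 0.10 or more against both ends, in 95, neither lowest nor highest by that much in 5, highest in 0: that is how the sum of the orders of an atom's changing bonds stands in every 100 labelled atoms, in the steps computed for this set as this one was, that have two or more such bonds and are more negative at the transition state than at either end of the path; C8 is among the 95 with the lowest sum at the transition state. For the closure of the ring through C8-C3 and C5-O4 the calculation gives a 46.7 kcal/mol barrier in electronic energy above the separated molecules at ωB97M-V/def2-TZVP//B3LYP-D3(BJ)/def2-SVP in the gas phase.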